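`O=[C:9]1[CH2:5][C:2](Br)=[CH:3][C@@H:1](c2ccccc2)[O:6]1`

A phenyl ring sits on C1 and a bromine on C2. C1 also carries the ring oxygen O6, and C5, a methylene, stands next to the carbonyl carbon C9. The step as drawn is `O=[C:9]1[CH2:5][C:2](Br)=[CH:3][C@@H:1](c2ccccc2)[O:6]1>>O=[C:9]=[O:6].Br[C:2](=[CH2:5])/[CH:3]=[CH:1]\c1ccccc1`. As drawn, from left to right, this step is a retro-hetero-Diels-Alder loss of carbon dioxide from a 3,6-dihydro-2-pyranone to a diene. The starting molecule, `O=[C:9]1[CH2:5][C:2](Br)=[CH:3][C@@H:1](c2ccccc2)[O:6]1`, has a six-membered ring. Its ring double bond joins C2 and C3, and C3 links that double bond to C1, which is drawn with a defined configuration and carries one hydrogen. C9 bears a carbonyl oxygen besides O6. On the product side stand two molecules. One is carbon dioxide, `O=[C:9]=[O:6]`, made up of C9, O6 and the carbonyl oxygen. The other is the open-chain diene `[CH2:5]=[C:2](Br)/[CH:3]=[CH:1]\c1ccccc1`, with C5 as its methylene end. Two bonds break: C5-C9 and C1-O6. C5-C2 rises to a double bond, C3-C1 rises to a double bond, and O6-C9 rises to a double bond. C2-C3 drops to a single bond. The new double bond between C3 and C1 is drawn with C2 and the phenyl ring on the same side. The energies are electronic, in the gas phase; a reaction energy is the difference between the separate, relaxed molecules of the two sides; the geometries come from B3LYP-D3(BJ)/def2-SVP and stay the same at both levels. At B3LYP-D3(BJ)/def2-SVP this step's reaction energy is 2.9 kcal/mol; at B3LYP-D3(BJ)/def2-TZVP it is -3.5 kcal/mol; the shift is -6.4 kcal/mol; so the reaction energy changes sign with the level. In this class, with 492 steps counted, shifts run from -7.1 kcal/mol to -5.9 kcal/mol in eight cases of ten, with a median of -6.4 kcal/mol; this step is among those counted and lies inside that span. With a further step of this class in hand, its reaction energy at B3LYP-D3(BJ)/def2-SVP less 6.4 kcal/mol stands for the one at B3LYP-D3(BJ)/def2-TZVP, with a margin of 0.7 kcal/mol (how far the span above reaches from its median); that margin is on the change of level alone. Worked on this step, 2.9 kcal/mol less 6.4 kcal/mol makes -3.5 kcal/mol: the value at B3LYP-D3(BJ)/def2-TZVP, to the tenth. On the same geometries ωB97M-V/def2-TZVP gives this step a reaction energy of +3.1 kcal/mol. Whether the step is uphill or downhill therefore depends on the level.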